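Start with the groups at the two ends of the chain in this drawing: `O=C/[CH:2]=[CH:8]/[CH:9]=[CH:6]\[CH:1]=[C:10]=[O:3]>>O=C[C@@H:2]1[C:10](=[O:3])[CH:1]=[CH:6][CH:9]=[CH:8]1`. As drawn, from left to right, this step is a six-electron ring closure of a dienylketene to a cyclohexa-2,4-dienone.

What sits at the reacting atoms? At one end you find C2, which bears one hydrogen and a formyl group, and which is doubly bonded to C8. At the other end you find C10, the central carbon of the ketene group. It bears no hydrogen at all and has two double bonds, one to O3 and one to C1.

What lies between these two ends? Follow the carbons along the chain and you meet C2, C8, C9, C6, C1 and C10, six in all. C8, C9, C6 and C1 each carry one hydrogen and no other group. The reactant is open-chain, with no ring anywhere in it.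

Now, which bonds have to change? C10-C2 forms, and it is the one new bond of the step. No bond breaks as drawn, and no hydrogen moves: each carbon keeps the hydrogen it has. The rest of the change lies along the chain. C8-C2 drops to a single bond, C6-C9 drops to a single bond, and C10-C1 drops to a single bond. In the same step, C9-C8 rises to a double bond and C1-C6 rises to a double bond. And the formyl group? You see it drawn the same way on both sides of the arrow.

What is new in the product? It holds a six-membered carbon ring, closed by C10-C2. C2 is now a stereocentre, bearing its hydrogen and the formyl group, and C10 is now a ring ketone carbon bearing O3.

Counted from the minimum at the reactant end of the path; in this class one molecule passes through the saddle point; all at B3LYP-D3(BJ)/def2-SVP, geometries and harmonic frequencies too, as an ideal gas at 298.15 K and 1 atm. A Gibbs free energy of activation adds to the electronic barrier the changes in zero-point energy, thermal enthalpy and, times minus the temperature, entropy. A correction of +1.1 kcal/mol leads from 6.4 kcal/mol in electronic energy to 7.5 kcal/mol in free energy. The entropy term alone comes to +2.0 kcal/mol: a single molecule keeps its translation and nearly all its rotation on the way to the saddle point. 53 reactions of the class are counted: their median correction is +1.0 kcal/mol, and four of five run from +0.6 kcal/mol to +1.2 kcal/mol; here it lies inside that range. Adding 1.0 kcal/mol to the electronic barrier of each of these reactions gave the one in free energy to within 0.4 kcal/mol in at least four cases in five: the margin to keep. This reaction's own sum, 7.4 kcal/mol, misses the computed 7.5 kcal/mol by 0.1 kcal/mol: inside the margin.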